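`Cc1c[o+][c-:6][n:1]1[CH:5]=O`

Two bonds carry this step: C6-C5 forms and C5-N1 breaks. In the reactant `Cc1c[o+][c-:6][n:1]1[CH:5]=O` the formyl carbon C5 hangs on the ring nitrogen N1, and the neighbouring ring carbon C6 is drawn with a negative formal charge, flanked on its other side by a ring oxygen drawn with a positive formal charge. In the product `Cc1co[c:6]([CH:5]=O)[n:1]1` the formyl group stands on C6, N1 bears no substituent outside the ring, and the formal charges are gone. The five-membered ring, its methyl group and the carbonyl oxygen of the formyl group are drawn the same on both sides of the arrow. The whole event is thus a shift of one group from an atom to its direct neighbour. N1 and C6 are already bonded to each other, so at the transition state the reacting atoms N1, C5 and C6 form a ring of three atoms, with C5 held between the atom it leaves and the atom it joins. The saddle point and the minima on both sides of it were optimised at B3LYP-D3(BJ)/def2-SVP in the gas phase; every other level enters as a single point on these geometries. How high is the barrier of such a shift, and what does the product end of the path give back? How does each answer read when the energy is taken at another level? For what comes next, energies are given in electronic energy at B3LYP-D3(BJ)/def2-SVP in the gas phase, unless something else is named, and a barrier is counted from the minimum at the reactant end of the path. At the geometries' own level the calculation finds a barrier in electronic energy above the minimum at the reactant end of the path at B3LYP-D3(BJ)/def2-SVP in the gas phase that comes to 34.8 kcal/mol. The product minimum lies at a reaction energy of -26.3 kcal/mol in electronic energy between the minima at the two ends of the path at B3LYP-D3(BJ)/def2-SVP in the gas phase. The second level in the series yields a barrier in electronic energy above the minimum at the reactant end of the path at M06-2X/def2-TZVP//B3LYP-D3(BJ)/def2-SVP in the gas phase that comes to 34.8 kcal/mol. Set against the geometries' own level, in electronic energy in the gas phase, the change from B3LYP-D3(BJ)/def2-SVP to M06-2X/def2-TZVP//B3LYP-D3(BJ)/def2-SVP moves the barrier, counted from the minimum at the reactant end of the path, by 0.0 kcal/mol, which counts as about the same. The same single points provide a reaction energy of -24.5 kcal/mol in electronic energy between the minima at the two ends of the path at M06-2X/def2-TZVP//B3LYP-D3(BJ)/def2-SVP in the gas phase. The third level returns a barrier in electronic energy above the minimum at the reactant end of the path at ωB97M-V/def2-TZVP//B3LYP-D3(BJ)/def2-SVP in the gas phase that comes to 34.7 kcal/mol. For the two ends of the path it has a reaction energy of -24.7 kcal/mol in electronic energy between the minima at the two ends of the path at ωB97M-V/def2-TZVP//B3LYP-D3(BJ)/def2-SVP in the gas phase. As for the barrier's shift, in electronic energy in the gas phase, the change from B3LYP-D3(BJ)/def2-SVP to ωB97M-V/def2-TZVP//B3LYP-D3(BJ)/def2-SVP moves the barrier, counted from the minimum at the reactant end of the path, by 0.1 kcal/mol, which counts as about the same.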